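Two bonds have to be made in `C/[CH:9]=[N+:3](/C)[O-:5].O=[N+]([O-])c1ccc([N:2]=[C:8]=O)cc1>>C[C@@H:9]1[N:3](C)[O:5][C:8](=O)[N:2]1c1ccc([N+](=O)[O-])cc1`: C9-N2 and O5-C8. No bond is broken outright. C9-N3 drops to a single bond, and N2-C8 drops to a single bond, which leaves C8 with its carbonyl oxygen. C9 keeps its methyl group, N3 keeps its own, and N2 keeps the aryl ring with its nitro group. The product is a five-membered ring made of C9, N3, O5, C8 and N2. As drawn, from left to right, this step is a 1,3-dipolar cycloaddition of a nitrone to an isocyanate.

The calculation locates an exo saddle point for this step, where the reacting atoms form a ring of five atoms. This saddle point and the minima on both sides were optimised at B3LYP-D3(BJ)/def2-SVP in gas phase, and every other level in this discussion is a single point on those structures. Two questions are open. How high is the barrier on these structures, and how much energy does the step give up? And how far do the answers differ from level to level?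

What follows is electronic energy at B3LYP-D3(BJ)/def2-SVP in the gas phase, with each barrier counted from the separated molecules, wherever nothing else is named. For this step the calculation finds a barrier of 2.6 kcal/mol at B3LYP-D3(BJ)/def2-SVP in the gas phase, in electronic energy, above the separated molecules. The step comes with a reaction energy of -31.6 kcal/mol at B3LYP-D3(BJ)/def2-SVP in the gas phase, in electronic energy, between the separate, relaxed molecules of the two sides.

The opening change is one of basis set alone. This single point returns a reaction energy of -32.8 kcal/mol at B3LYP-D3(BJ)/6-31G(d)//B3LYP-D3(BJ)/def2-SVP in the gas phase, in electronic energy, between the separate, relaxed molecules of the two sides. With B3LYP-D3(BJ)/def2-SVP as the reference, B3LYP-D3(BJ)/6-31G(d)//B3LYP-D3(BJ)/def2-SVP moves the barrier, counted from the separated molecules, by no more than 0.7 kcal/mol, in electronic energy in the gas phase: the two values count as about the same. The saddle point itself stands at a barrier of 1.9 kcal/mol at B3LYP-D3(BJ)/6-31G(d)//B3LYP-D3(BJ)/def2-SVP in the gas phase, in electronic energy, above the separated molecules. Beside this figure comes a barrier of 13.0 kcal/mol at B3LYP-D3(BJ)/6-31G(d)//B3LYP-D3(BJ)/def2-SVP in the gas phase, in electronic energy, above the complex of the two partners. The depth of the complex is no sharp number here: in a double-zeta basis close partners borrow each other's basis functions, and that lowers both the complex and the transition state by a few kcal/mol against the separated molecules.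

What does a change of functional give on the original basis set? One answer is a barrier of 0.2 kcal/mol at PBE0-D3(BJ)/def2-SVP//B3LYP-D3(BJ)/def2-SVP in the gas phase, in electronic energy, above the separated molecules. The complex of the partners serves as the zero for a barrier of 10.5 kcal/mol at PBE0-D3(BJ)/def2-SVP//B3LYP-D3(BJ)/def2-SVP in the gas phase, in electronic energy, above the complex of the two partners. For the whole step this single point returns a reaction energy of -38.4 kcal/mol at PBE0-D3(BJ)/def2-SVP//B3LYP-D3(BJ)/def2-SVP in the gas phase, in electronic energy, between the separate, relaxed molecules of the two sides. With B3LYP-D3(BJ)/def2-SVP as the reference, PBE0-D3(BJ)/def2-SVP//B3LYP-D3(BJ)/def2-SVP gives a barrier, counted from the separated molecules, that is 2.4 kcal/mol lower, in electronic energy in the gas phase.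

A third functional on that basis set yields a barrier of 2.5 kcal/mol at ωB97X-D/def2-SVP//B3LYP-D3(BJ)/def2-SVP in the gas phase, in electronic energy, above the separated molecules. Its figure for the whole step is a reaction energy of -37.7 kcal/mol at ωB97X-D/def2-SVP//B3LYP-D3(BJ)/def2-SVP in the gas phase, in electronic energy, between the separate, relaxed molecules of the two sides. With B3LYP-D3(BJ)/def2-SVP as the reference, ωB97X-D/def2-SVP//B3LYP-D3(BJ)/def2-SVP moves the barrier, counted from the separated molecules, by no more than 0.1 kcal/mol, in electronic energy in the gas phase: the two values count as about the same.

What remains is a change of basis set with this third functional. The calculation arrives at a barrier of 6.4 kcal/mol at ωB97X-D/6-311+G(d,p)//B3LYP-D3(BJ)/def2-SVP in the gas phase, in electronic energy, above the separated molecules. The whole step then comes to a reaction energy of -31.0 kcal/mol at ωB97X-D/6-311+G(d,p)//B3LYP-D3(BJ)/def2-SVP in the gas phase, in electronic energy, between the separate, relaxed molecules of the two sides. With B3LYP-D3(BJ)/def2-SVP as the reference, ωB97X-D/6-311+G(d,p)//B3LYP-D3(BJ)/def2-SVP gives a barrier, counted from the separated molecules, that is 3.8 kcal/mol higher, in electronic energy in the gas phase.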